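Reading this as a synthetic chemist, I start with what hangs on each of the two ketenes. `CC=[C:4]=[O:1]` carries a methyl group on the carbon next to C4, and C4 is the central ketene carbon, double-bonded to O1. `CC(C)(C)[CH:2]=[C:6]=O` carries a tert-butyl group directly on C2, along with one hydrogen, and C2 is double-bonded to C6, the central carbon of this ketene, which holds an oxygen of its own.

So the tert-butyl group sits right on an atom that takes part in the new ring, while the methyl group sits one carbon away from C4.

The product as drawn is `C/C=[C:4]1/[O:1][C:6](=O)[C@@H:2]1C(C)(C)C`. It has a four-membered ring made of C2, C4, O1 and C6, and that ring is a lactone. Each ketene supplies two neighbouring ring atoms: C4 and O1 come from the methyl ketene, C2 and C6 from the tert-butyl ketene. C6 keeps its oxygen as a carbonyl group outside the ring. C4 keeps its double bond to the carbon that bears the methyl group, so the product has an ethylidene group on the ring. C2 keeps the tert-butyl group and its hydrogen and is now a stereocentre.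

Counting bonds, two new ones appear. C2-C4 forms, joining the tert-butyl carbon of one ketene to the central carbon of the other. C6-O1 forms, joining the central carbon of the tert-butyl ketene to the oxygen of the methyl ketene. C2-C6 drops to a single bond, and C4-O1 drops to a single bond. All of this belongs to one step, and the question for a chemist is how high that step stands.

Energies are electronic, at B3LYP-D3(BJ)/def2-SVP; the barrier is counted from the complex of the two partners; each number in a solvent rests on single points at the gas-phase geometries and is set against the gas phase; 0.5 kcal/mol or less counts as about the same.

For this ring closure the calculation arrives at a barrier of 22.9 kcal/mol in the gas phase.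

In acetonitrile the conductor-like model lowers the barrier by 6.4 kcal/mol and SMD lowers it by 6.5 kcal/mol.

In toluene the conductor-like model lowers the barrier by 3.3 kcal/mol and SMD lowers it by 2.7 kcal/mol.

Of the two solvents in the conductor-like model, acetonitrile gives the lower barrier, by 3.1 kcal/mol.

The charges are IAO charges.

The labelled atoms as drawn are C2 and C6 of the tert-butyl ketene and C4 and O1 of the methyl ketene: at them C2-C4 and C6-O1 form, C2-C6 drops to a single bond and C4-O1 drops to a single bond.

The labelled atoms bear about as much charge, whatever its sign, at the transition state as at the reactant end of the path.

In every 100 steps computed alike whose labelled atoms bear about as much charge, signs aside, at the transition state, acetonitrile in the conductor-like model lowers the barrier in 51, raises it in 16 and leaves it about the same in 33: this step belongs to the 51 with the lower barrier; in SMD acetonitrile lowers this step's barrier.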